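Look first at which groups sit on the reacting atoms in `COC(=O)[C@:3]12[C@](C)([N+](=O)[O-])C[C@H:6]([CH:8]=[N:2]1)[N:7]=[N:9]2>>COC(=O)[C:3]1=[N:2][CH:8]=[CH:6]C[C@@]1(C)[N+](=O)[O-].[N:7]#[N:9]`. C3 carries the ester group, and it stands next to a carbon bearing a methyl group and a nitro group. C6 holds a hydrogen and is bonded to C8, N7 and a ring methylene. C8 is double-bonded to N2, and N7 is double-bonded to N9.

As drawn, from left to right, this step is a retro-Diels-Alder loss of dinitrogen from the bicyclic adduct of an azine and an alkene.

Which bonds must go? C3-N9 and N7-C6 break, and N7 leaves with N9 as `N#N`. In the ring, C3-N2 rises to a double bond, C6-C8 rises to a double bond, and C8-N2 drops to a single bond. What remains is the six-membered ring `COC(=O)C1=NC=CC[C@@]1(C)[N+](=O)[O-]`.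

What would you expect for the climb? The forecaster reasoned that the ester on C3 should steady that carbon as C3-N9 stretches. It also expected a ready loss of dinitrogen, because the conjugated ring and the triple bond should both be forming at the saddle point. And the overall energy? The forecaster reasoned that the new triple bond should weigh heaviest. It expected further help from opening the bicycle and from a new ring conjugated with the ester, so the step should run downhill.

Now you need a zero. Where do you count from? Barriers are counted from the reactant at its lowest located minimum; unless something else is named they are given in electronic energy, in the gas phase, at ωB97M-V/def2-TZVP//B3LYP-D3(BJ)/def2-SVP.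

How high is the climb, then? The calculation gives a barrier of 9.0 kcal/mol in electronic energy above the reactant at its lowest located minimum at ωB97M-V/def2-TZVP//B3LYP-D3(BJ)/def2-SVP in the gas phase. The blind forecast of 24.0 kcal/mol for the barrier in electronic energy above the reactant at its lowest located minimum at ωB97M-V/def2-TZVP//B3LYP-D3(BJ)/def2-SVP in the gas phase was 15.0 kcal/mol too high.

You can also start from the minimum at the reactant end of the path, and that count yields a barrier of 9.0 kcal/mol in electronic energy above the minimum at the reactant end of the path at ωB97M-V/def2-TZVP//B3LYP-D3(BJ)/def2-SVP in the gas phase.

What happens when you keep the geometries and change the method? On the geometries optimised at B3LYP-D3(BJ)/def2-SVP, the saddle point's and those of the minima on both sides, the barrier in electronic energy above the reactant at its lowest located minimum in the gas phase comes to 5.5 kcal/mol at B3LYP-D3(BJ)/def2-SVP, 7.7 kcal/mol at M06-2X/def2-TZVP, 10.2 kcal/mol at ωB97X-D/def2-SVP and 9.0 kcal/mol at ωB97M-V/def2-TZVP. Take the first comparison: in electronic energy in the gas phase, the change from B3LYP-D3(BJ)/def2-SVP to M06-2X/def2-TZVP//B3LYP-D3(BJ)/def2-SVP raises the barrier, counted from the reactant at its lowest located minimum, by 2.2 kcal/mol. The second comparison runs like this: in electronic energy in the gas phase, the change from B3LYP-D3(BJ)/def2-SVP to ωB97X-D/def2-SVP//B3LYP-D3(BJ)/def2-SVP raises the barrier, counted from the reactant at its lowest located minimum, by 4.7 kcal/mol.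

Finally, what does a surrounding medium do to the count? Going from the gas phase to a conductor-like polarizable continuum model of toluene at B3LYP-D3(BJ)/def2-SVP, in electronic energy, moves the barrier, counted from the reactant at its lowest located minimum, by 0.9 kcal/mol, which counts as about the same. Next, going from the gas phase to a conductor-like polarizable continuum model of acetonitrile at B3LYP-D3(BJ)/def2-SVP, in electronic energy, raises the barrier, counted from the reactant at its lowest located minimum, by 1.5 kcal/mol. With another continuum treatment, going from the gas phase to the SMD (solvation model based on density) continuum model of acetonitrile at B3LYP-D3(BJ)/def2-SVP, in electronic energy, raises the barrier, counted from the reactant at its lowest located minimum, by 2.1 kcal/mol.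

Where does the step lead? The path shows a -38.5 kcal/mol reaction energy in electronic energy between the minima at the two ends of the path at ωB97M-V/def2-TZVP//B3LYP-D3(BJ)/def2-SVP in the gas phase. The same path has a -37.4 kcal/mol reaction energy in electronic energy between the minima at the two ends of the path at B3LYP-D3(BJ)/def2-SVP in the gas phase. The two sides show a -38.3 kcal/mol reaction energy in electronic energy between the separate, relaxed molecules of the two sides at ωB97M-V/def2-TZVP//B3LYP-D3(BJ)/def2-SVP in the gas phase. The blind forecast of -42.0 kcal/mol for the reaction energy in electronic energy between the separate, relaxed molecules of the two sides at ωB97M-V/def2-TZVP//B3LYP-D3(BJ)/def2-SVP in the gas phase was 3.7 kcal/mol too low.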